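Look first at what the ring carries: in `C[c:7]1[n:4][n:5][n:2](Cc2ccccc2)[n:3]1`, C7 bears a methyl group, N2 bears a benzyl group, and N3 stands between those two atoms. Here is the step you are going to follow: `C[c:7]1[n:4][n:5][n:2](Cc2ccccc2)[n:3]1>>C[C:7]#[N+:3][N-:2]Cc1ccccc1.[N:4]#[N:5]`. The step drawn here, read from left to right, is a loss of dinitrogen from a 2,5-disubstituted tetrazole to a nitrile imine. Read round the ring and you meet C7, N4, N5, N2 and N3. Two ring bonds break, C7-N4 and N2-N5. That leaves N4 and N5 as dinitrogen, while C7, N3 and N2 stay joined in a chain with the methyl group at one end and the benzyl group at the other.

What would you forecast from these structures alone? The forecaster reasoned that breaking up the ring would cost energy before the new nitrogen-nitrogen triple bond and the nitrile imine paid it back. It expected neither the methyl group nor the benzyl group to lower the barrier much. The forecaster judged C7-N4 to be the longer and weaker of the two breaking bonds, a mistake in that the nitrogen-nitrogen bond N2-N5 is the weaker. It argued that N2-N5 would get partial compensation from the growing bond between N4 and N5. On that reasoning, C7-N4 should stretch and break ahead of N2-N5. The forecaster reasoned that two strong bonds must be largely severed, so the transition state should lie late. It expected a single stage through one transition state, with no intermediate.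

Now follow the path. Energies are given in electronic energy at B3LYP-D3(BJ)/def2-SVP in the gas phase, unless something else is named, and a barrier is counted from the minimum at the reactant end of the path, and bond orders are Wiberg bond orders in the IAO basis and charges are IAO charges. Take C7-N4 and N2-N5 as your two gauges: 3% into the stretch of the path in which the bonds change, the electronic energy at B3LYP-D3(BJ)/def2-SVP in the gas phase stands at 10.3 kcal/mol above the minimum at the reactant end of the path; C7-N4 is 1.38 Å long (bond order 1.27), N2-N5 is 1.43 Å long (1.17).

Where does the transition state lie? The transition state comes at 57% of the stretch of the path in which the bonds change. On its position, the blind forecast that the transition state would be late holds: judged by how far the bond changes have come, the transition state is late. How high is it? The calculation finds a barrier in electronic energy above the minimum at the reactant end of the path at B3LYP-D3(BJ)/def2-SVP in the gas phase that comes to 43.2 kcal/mol. Next to that stands a barrier in electronic energy above the minimum at the reactant end of the path at ωB97M-V/def2-TZVP//B3LYP-D3(BJ)/def2-SVP in the gas phase that comes to 49.9 kcal/mol. The blind forecast of 40.0 kcal/mol for the barrier in electronic energy above the minimum at the reactant end of the path at B3LYP-D3(BJ)/def2-SVP in the gas phase was 3.2 kcal/mol too low.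

Do C7-N4 and N2-N5 change together or one after the other? The blind forecast that C7-N4 would change before N2-N5 along the path has the numbers leaning against it: they put N2-N5 ahead, though not by enough on every measure for a firm call. And the shape of the path? The forecast that the path would run in one stage holds: the path runs in one stage.

Return now to C7-N4 and N2-N5: 77% into the stretch of the path in which the bonds change, the electronic energy at B3LYP-D3(BJ)/def2-SVP in the gas phase stands at 38.4 kcal/mol above the minimum at the reactant end of the path; C7-N4 is 2.13 Å long (bond order 0.21), N2-N5 is 2.28 Å long (0.18). The point at 77% of that stretch is not the path's end: its energy stands 14.3 kcal/mol above the minimum at the product end of the path. The step carries a reaction energy of 24.1 kcal/mol in electronic energy between the minima at the two ends of the path at B3LYP-D3(BJ)/def2-SVP in the gas phase.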